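`C[C:2]#[C:9]C.C[Si](C)(C)C[S:3][OH:4]`

Start with what stays the same in both reactions. The alkyne is `CC#CC` each time, and each time it meets a partner in which a sulfur, S3, is bonded to an oxygen, O4, and O4 carries a hydrogen, H4. Here is the reaction as drawn for the (trimethylsilyl)methyl member: `C[C:2]#[C:9]C.C[Si](C)(C)C[S:3][OH:4]>>C[Si](C)(C)C[S@:3](/[C:9](C)=[CH:2]/C)=[O:4]`. Trace H4 with your finger. It starts on O4 and ends on C2, while S3 ends up bonded to C9. Two bonds form, C2-H4 and C9-S3, and one breaks, O4-H4, all in the same step. In the product, C2 and C9 are joined by a double bond, and O4 is drawn doubly bonded to S3.

So what differs? Only the group on S3. One partner is `C[Si](C)(C)C[S:3][OH:4]`, with the (trimethylsilyl)methyl group, and the other is `[OH:4][S:3]c1c(F)c(F)c(F)c(F)c1F`, with the pentafluorophenyl group. Look at where this group stands: directly on S3, an atom that gains a bond, and next to O4, an atom that loses one. That leaves you with some open questions. What happens to the barrier? Does the swap touch only the bond that sulfur makes, or also the passage of the hydrogen from O4 to C2? And does it reach the end of the step?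

The barrier comes next. Here the level is ωB97M-V/def2-TZVP//B3LYP-D3(BJ)/def2-SVP in the gas phase, energies are told in electronic energy and a barrier is measured from the separated molecules, save where something else is named. In the calculation, from the pentafluorophenyl member to the (trimethylsilyl)methyl member the barrier in electronic energy above the separated molecules at ωB97M-V/def2-TZVP//B3LYP-D3(BJ)/def2-SVP in the gas phase goes down by 3.5 kcal/mol, from 19.2 kcal/mol to 15.7 kcal/mol.

Now open up each transition state. Bond orders are Wiberg bond orders in the IAO basis, at B3LYP-D3(BJ)/def2-SVP. For the position along the path, the transition state is central in both members.

The group stands on S3. The bond to ask about next is the one S3 makes with the alkyne. How far has C9-S3 come? The share of its change in bond order that C9-S3 has made at the transition state of the (trimethylsilyl)methyl member, 43%, is larger than that at the transition state of the pentafluorophenyl member, 37%.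

Now step over to the neighbouring atom, O4. How far has O4-H4 come? The share of its change in bond order that O4-H4 has made at the transition state of the (trimethylsilyl)methyl member, 41%, is smaller than that at the transition state of the pentafluorophenyl member, 47%.

Then follow the hydrogen to its new partner. What about C2-H4? C2-H4 stands at 40% of its change in bond order at the transition state of the (trimethylsilyl)methyl member, and C2-H4 stands at 45% of its change in bond order at the transition state of the pentafluorophenyl member.

How do the two bonds to H4 stand within each member? At the transition state of the (trimethylsilyl)methyl member, O4-H4 and C2-H4 are about equally far along; at the transition state of the pentafluorophenyl member, O4-H4 and C2-H4 are about equally far along.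

And what about all three bonds at once, and how evenly they change? The two members are about the same in the mean share of their change in bond order that the three forming and breaking bonds have made and the synchronicity, all at the transition state.

Where does the step end? Compare the two products with their starting molecules: the reaction energy in electronic energy between the separate, relaxed molecules of the two sides at ωB97M-V/def2-TZVP//B3LYP-D3(BJ)/def2-SVP in the gas phase for the (trimethylsilyl)methyl member, -28.9 kcal/mol, is lower than that for the pentafluorophenyl member, -23.7 kcal/mol.

Finally, what do you see with the energies taken from the level of the geometries? The barrier in electronic energy above the separated molecules at B3LYP-D3(BJ)/def2-SVP in the gas phase for the (trimethylsilyl)methyl member, 9.3 kcal/mol, is lower than that for the pentafluorophenyl member, 12.9 kcal/mol.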